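In `CC(=O)[CH:6]=[N+:4]=[N-:2]` the carbon C6 carries one hydrogen and an acetyl group and is joined to N4, which in turn is joined to the terminal nitrogen N2. In `C/[CH:8]=[CH:7]/C` each of the two alkene carbons, C7 and C8, carries one methyl group and one hydrogen. The product `CC(=O)[C@H:6]1[N:4]=[N:2][C@@H:7](C)[C@@H:8]1C` contains a ring of five atoms. Two bonds must be made to reach it. C6-C8 forms and N2-C7 forms, while C8-C7 and C6-N4 each drop to a single bond.

From the structures alone a forecaster expected one joint closure of the ring. The forecaster reasoned, probably mistakenly, that the acetyl group would make the dipole electrophilic at carbon, which in a diazo compound is the nucleophilic end. It thought that an alkene with two alkyl groups would be a reasonable partner for such a dipole but would lack strong activation. The forecaster argued that a methyl group at each of the two alkene carbons should add to the cost of reaching the saddle point. For the reaction energy the forecaster reasoned that two pi bonds would be traded for two sigma bonds, and it thought that the loss of conjugation in the ring would take back a part of the release.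

How high, then, is the saddle point, whose reacting atoms form a ring of five atoms, with the acetyl carbonyl group s-trans to the C6-N4 double bond? A convention comes before any value: barriers are counted from the separated molecules; unless something else is named they are given in electronic energy, in the gas phase, at ωB97M-V/def2-TZVP//B3LYP-D3(BJ)/def2-SVP. The calculation finds a barrier in electronic energy above the separated molecules at ωB97M-V/def2-TZVP//B3LYP-D3(BJ)/def2-SVP in the gas phase that comes to 20.7 kcal/mol. The blind forecast of 22.0 kcal/mol for the barrier in electronic energy above the separated molecules at ωB97M-V/def2-TZVP//B3LYP-D3(BJ)/def2-SVP in the gas phase came out 1.3 kcal/mol too high, which counts as a hit. On the product side stands a -33.4 kcal/mol reaction energy in electronic energy between the separate, relaxed molecules of the two sides at ωB97M-V/def2-TZVP//B3LYP-D3(BJ)/def2-SVP in the gas phase. As to the energy released, the blind forecast of -30.0 kcal/mol for the reaction energy in electronic energy between the separate, relaxed molecules of the two sides at ωB97M-V/def2-TZVP//B3LYP-D3(BJ)/def2-SVP in the gas phase came out 3.4 kcal/mol too high.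

The same saddle point can also be counted from another starting point. The two partners form a complex on the way to it, and from that minimum the climb comes out as a barrier in electronic energy above the complex of the two partners at ωB97M-V/def2-TZVP//B3LYP-D3(BJ)/def2-SVP in the gas phase that comes to 25.5 kcal/mol.

Next comes the level of theory, with unchanged geometries: keeping the structures of the saddle point and of the minima on both sides as B3LYP-D3(BJ)/def2-SVP gave them, the barrier in electronic energy above the separated molecules in the gas phase is 16.7 kcal/mol at B3LYP-D3(BJ)/def2-SVP, 16.1 kcal/mol at PBE0-D3(BJ)/def2-SVP, 18.4 kcal/mol at PBE0-D3(BJ)/def2-TZVP, 19.6 kcal/mol at ωB97X-D/def2-SVP and 20.7 kcal/mol at ωB97M-V/def2-TZVP.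

The medium is the remaining variable. Going from the gas phase to a conductor-like polarizable continuum model of acetonitrile at B3LYP-D3(BJ)/def2-SVP, in electronic energy, raises the barrier, counted from the separated molecules, by 1.4 kcal/mol. In the other model of the same solvent, going from the gas phase to the SMD (solvation model based on density) continuum model of acetonitrile at B3LYP-D3(BJ)/def2-SVP, in electronic energy, moves the barrier, counted from the separated molecules, by 0.9 kcal/mol, which counts as about the same. For the aromatic solvent, going from the gas phase to a conductor-like polarizable continuum model of toluene at B3LYP-D3(BJ)/def2-SVP, in electronic energy, moves the barrier, counted from the separated molecules, by 0.7 kcal/mol, which counts as about the same.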